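What becomes of the step `COc1cccc([N+:1]([BH3-:5])=[C:3](C)C)c1>>COc1cccc([N:1]([BH2:5])[CH:3](C)C)c1` when the 3-methoxyphenyl group gives way to a cyclopropyl group, as in `C[C:3](C)=[N+:1](C1CC1)[BH3-:5]>>C[CH:3](C)[N:1](C1CC1)[BH2:5]`?

Both reactants carry the same core. N1 is doubly bonded to C3, C3 bears two methyl groups, and B5 with its three hydrogens is bonded to N1; the drawing places a positive formal charge on N1 and a negative one on B5. In the step, H5 passes from boron to carbon: B5-H5 breaks, H5-C3 forms, and C3-N1 drops to a single bond. The drawn products carry no formal charges.

The one change stands on N1. The 3-methoxyphenyl group is a six-membered carbon ring with a methoxy group two ring bonds from the point of attachment; the cyclopropyl group is a three-membered carbon ring. N1 keeps its three neighbours, gives up one bond of its double bond to C3, and stands next to both B5 and C3, the two atoms that exchange H5. Does a change at this position reach the barrier? Does it alter how far B5-H5 and H5-C3 have come at the saddle point, or the charges on the atoms involved? Does it move the energy at which the step ends?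

For the energies, read every energy as electronic energy at ωB97M-V/def2-TZVP on geometries from B3LYP-D3(BJ)/def2-SVP in the gas phase unless the sentence names something else, and every barrier as measured from the reactant at its lowest located minimum. On the barrier, going from the cyclopropyl member to the 3-methoxyphenyl member raises the barrier in electronic energy above the reactant at its lowest located minimum at ωB97M-V/def2-TZVP//B3LYP-D3(BJ)/def2-SVP in the gas phase by 1.8 kcal/mol, from 23.8 kcal/mol to 25.6 kcal/mol.

The two saddle points come next. The varied group is bonded to N1, and N1 is bonded to both B5 and C3. The bonds to ask about are therefore the pair B5-H5 and H5-C3. By bond order is meant the Wiberg bond order in the IAO basis, by charge the IAO charge, at B3LYP-D3(BJ)/def2-SVP. How far have these two bonds changed, how evenly, and what charge do B5, H5 and C3 carry? The two members are about the same in the mean share of their change in bond order that the two forming and breaking bonds have made, the charge on B5, the charge on H5, the charge on C3 and the synchronicity, all at the transition state.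

Where on the path does the saddle point stand? In the calculation, the transition state is early in both members. At the product end, the reaction energy in electronic energy between the reactant and the product, each at its lowest located minimum at ωB97M-V/def2-TZVP//B3LYP-D3(BJ)/def2-SVP in the gas phase for the cyclopropyl member, -24.0 kcal/mol, and that for the 3-methoxyphenyl member, -23.8 kcal/mol, are about the same. For the barrier at the geometry's own level, the barrier in electronic energy above the reactant at its lowest located minimum at B3LYP-D3(BJ)/def2-SVP in the gas phase for the cyclopropyl member, 25.4 kcal/mol, and that for the 3-methoxyphenyl member, 25.7 kcal/mol, are about the same.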